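Start with what is drawn. The dipole `CCC[C:3]#[N+:4][S-:2]` carries a propyl chain on C3 and ends in S2, with N4 between them. The alkene is either `[CH2:8]=[CH:7]C=O` or `[CH2:8]=[CH:7]c1ccoc1`. In both, the end carbon C8 is a bare methylene, while C7 carries the group that varies: a formyl group in one member, a 3-furyl group in the other. Two bonds form, C3-C7 and S2-C8, while C3-N4 drops to a double bond and C7-C8 drops to a single bond. The varied group sits right on a reacting atom, C7, and nothing else differs between the two reactions.

Before any energy, what would a chemist make of that swap? The forecaster reasoned that a formyl group would drain electron density from the alkene and lower its empty orbital. It reasoned that the formyl group would also polarize the alkene to suit attack by sulfur at C8. It expected the 3-furyl group to do little to that orbital and to offer no such polarization. The forecaster concluded that the formyl member would have the lower barrier. The forecaster guessed a size for the gap as well.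

Energies are given in electronic energy at ωB97M-V/def2-TZVP//B3LYP-D3(BJ)/def2-SVP in the gas phase, unless something else is named, and a barrier is counted from the separated molecules. The blind forecast that the formyl member would have the lower barrier holds: the barrier in electronic energy above the separated molecules at ωB97M-V/def2-TZVP//B3LYP-D3(BJ)/def2-SVP in the gas phase for the formyl member, 1.5 kcal/mol, is lower than that for the 3-furyl member, 6.9 kcal/mol. On the size of the difference, the blind forecast of 3.5 kcal/mol for the gap by which the formyl member would lie below the other, both barriers taken in electronic energy above the separated molecules at ωB97M-V/def2-TZVP//B3LYP-D3(BJ)/def2-SVP in the gas phase, came out 1.9 kcal/mol too small, which counts as a hit. With the 3-furyl group on C7 in place of the formyl group, the barrier in electronic energy above the separated molecules at ωB97M-V/def2-TZVP//B3LYP-D3(BJ)/def2-SVP in the gas phase of the 3-furyl member lies 5.4 kcal/mol above that of the formyl member.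

Now the transition states, one bond at a time. The group stands on C7. The bond to ask about next is C3-C7. C3-C7 at the transition state of the 3-furyl member, 2.24 Å, is shorter than that bond at the transition state of the formyl member, 2.31 Å. The other new bond runs from S2 to the methylene end C8, one atom along from the varied group. S2-C8 at the transition state of the 3-furyl member, 2.62 Å, is longer than that bond at the transition state of the formyl member, 2.49 Å.

Distances are one thing, and how far each bond has come is another. For that question, the bond orders are of Wiberg's kind, in the IAO basis, at B3LYP-D3(BJ)/def2-SVP. The two members are about the same in the share of its change in bond order that C3-C7 has made and the share of its change in bond order that S2-C8 has made, all at the transition state. S2-C8 and C3-C7 are about equally far along at the transition state of the 3-furyl member. As for the place of the saddle point on the path, the transition state is early in both members.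

The step ends in the ring, `CCCC1=NSC[C@H]1C=O` for one member and `CCCC1=NSC[C@@H]1c1ccoc1` for the other. The reaction energy in electronic energy between the separate, relaxed molecules of the two sides at ωB97M-V/def2-TZVP//B3LYP-D3(BJ)/def2-SVP in the gas phase for the formyl member, -46.7 kcal/mol, is higher than that for the 3-furyl member, -48.8 kcal/mol.

Does the S2-C8 distance at the transition state go along with the barrier in this pair?

In this pair the lower barrier in electronic energy above the separated molecules at ωB97M-V/def2-TZVP//B3LYP-D3(BJ)/def2-SVP in the gas phase goes with the shorter S2-C8 distance at the transition state.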